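In `Br[C:4]#[N+:6][O-:1]` the carbon C4 bears a bromine atom and is joined through N6 to the formally negative oxygen O1. In `COC(=O)[C:7]1=[CH:8]CCC1=O` the ring double bond runs from C7 to C8. C7 carries the methyl ester group and stands next to the ring ketone, while C8 bears a hydrogen and a ring methylene group. The product `COC(=O)[C@@:7]12C(=O)CC[C@@H:8]1[C:4](Br)=[N:6][O:1]2` shows what must happen: C4-C8 forms and O1-C7 forms, so a new five-membered ring is fused to the cyclopentanone. At the transition state the reacting atoms make a ring of five atoms, with a conjugated carbonyl group turned s-cis to the reacting C7-C8 double bond.

The forecaster reasoned that the two carbonyl groups on C7 make the alkene electron-poor. It reasoned that a conjugated ester and the electron-withdrawing bromine should keep the climb down, while the fully substituted C7 should make the approach of O1 harder. For the reaction energy the forecaster argued that trading two pi bonds for two sigma bonds and removing the charge separation of the dipole should release much energy. It thought that the fused bicyclic skeleton and the lost enone conjugation would take some of that back.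

A convention comes before any energy: barriers are counted from the separated molecules; unless something else is named they are given in electronic energy, in the gas phase, at ωB97M-V/def2-TZVP//B3LYP-D3(BJ)/def2-SVP. For this saddle point the calculation finds a 9.0 kcal/mol barrier in electronic energy above the separated molecules at ωB97M-V/def2-TZVP//B3LYP-D3(BJ)/def2-SVP in the gas phase. On the height of the climb, the blind forecast of 13.0 kcal/mol for the barrier in electronic energy above the separated molecules at ωB97M-V/def2-TZVP//B3LYP-D3(BJ)/def2-SVP in the gas phase was 4.0 kcal/mol too high. The blind forecast of -42.0 kcal/mol for the reaction energy in electronic energy between the separate, relaxed molecules of the two sides at ωB97M-V/def2-TZVP//B3LYP-D3(BJ)/def2-SVP in the gas phase was 8.8 kcal/mol too high.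

The same saddle point can be quoted in other kinds of energy. With vibrations included, going from electronic energy to electronic energy with zero-point energy at B3LYP-D3(BJ)/def2-SVP in the gas phase moves the barrier, counted from the separated molecules, by 0.7 kcal/mol, which counts as about the same. As for the enthalpy, going from electronic energy to enthalpy at B3LYP-D3(BJ)/def2-SVP in the gas phase moves the barrier, counted from the separated molecules, by 0.1 kcal/mol, which counts as about the same. Then comes the free energy: going from electronic energy to free energy (harmonic, 1 atm) at B3LYP-D3(BJ)/def2-SVP in the gas phase raises the barrier, counted from the separated molecules, by 13.5 kcal/mol, and the result is a 22.5 kcal/mol barrier in free energy (harmonic, 1 atm) above the separated molecules at ωB97M-V/def2-TZVP//B3LYP-D3(BJ)/def2-SVP in the gas phase. In the treatment of low modes after Grimme, the entropy of each vibration lies between that of a harmonic oscillator and that of a free rotor, closer to the rotor the softer the vibration is, while zero-point energy and enthalpy stay harmonic. With it the computed value is a 22.4 kcal/mol barrier in free energy (low modes after Grimme, 1 atm) above the separated molecules at ωB97M-V/def2-TZVP//B3LYP-D3(BJ)/def2-SVP in the gas phase. Changing the standard state as well leaves a 20.6 kcal/mol barrier in free energy (low modes after Grimme, 1 M) above the separated molecules at ωB97M-V/def2-TZVP//B3LYP-D3(BJ)/def2-SVP in the gas phase.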